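What sits on the reacting atoms? The drawn step shows it: `[CH:1]#[N+:6][S-:9].c1cncc([C:7]2=[CH:3]CCC2)c1>>c1cncc([C@@:7]23CCC[C@@H:3]2[CH:1]=[N:6][S:9]3)c1`. In the first molecule, C1 carries one hydrogen and a triple bond to N6, and N6 is joined to S9, which bears the formal negative charge. In the second molecule, C7 carries the pyridine ring and C3, its partner in the double bond, carries one hydrogen. The step drawn here, read from left to right, is a 1,3-dipolar cycloaddition of a nitrile sulfide to an alkene. The new bonds C1-C3 and S9-C7 form, C1-N6 goes from a triple to a double bond, and C3-C7 drops to a single bond. The product has a five-membered ring, holding sulfur and nitrogen, fused to the cyclopentane.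

What could be foreseen from this alone? The forecaster reasoned that the dipole would be fragile and high in energy, with a weak nitrogen-sulfur bond, and that it should react readily. The forecaster expected a cost on the way up since C7 would become a quaternary centre and some conjugation between the alkene and the pyridine would be lost. It judged that the barrier would end somewhat above that of a bare alkene. The forecaster expected the ring closure to release energy since two new sigma bonds would replace two pi bonds and an unstable dipole would be consumed. It thought the bicyclic frame and the quaternary centre would give some of that back.

Before any number means anything, its terms must be fixed: the level is ωB97M-V/def2-TZVP//B3LYP-D3(BJ)/def2-SVP in the gas phase and the energies are given in electronic energy, unless something else is named; a barrier is counted from the separated molecules. How high is the climb, then? The calculation arrives at a barrier in electronic energy above the separated molecules at ωB97M-V/def2-TZVP//B3LYP-D3(BJ)/def2-SVP in the gas phase that comes to 8.5 kcal/mol. The blind forecast of 12.0 kcal/mol for the barrier in electronic energy above the separated molecules at ωB97M-V/def2-TZVP//B3LYP-D3(BJ)/def2-SVP in the gas phase came out 3.5 kcal/mol too high.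

Is that figure tied to its level? The barrier in electronic energy above the separated molecules in the gas phase, always with the saddle point and the minima on both sides as optimised at B3LYP-D3(BJ)/def2-SVP, comes to 2.1 kcal/mol at B3LYP-D3(BJ)/def2-SVP, 4.9 kcal/mol at B3LYP-D3(BJ)/def2-TZVP, 4.4 kcal/mol at PBE0-D3(BJ)/def2-TZVP and 8.5 kcal/mol at ωB97M-V/def2-TZVP. What does each change of level do on its own, starting from the level of the geometries? In electronic energy in the gas phase, the change from B3LYP-D3(BJ)/def2-SVP to B3LYP-D3(BJ)/def2-TZVP//B3LYP-D3(BJ)/def2-SVP raises the barrier, counted from the separated molecules, by 2.8 kcal/mol. Likewise, in electronic energy in the gas phase, the change from B3LYP-D3(BJ)/def2-SVP to PBE0-D3(BJ)/def2-TZVP//B3LYP-D3(BJ)/def2-SVP raises the barrier, counted from the separated molecules, by 2.2 kcal/mol.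

Where does the step lead? The path has a reaction energy of -35.2 kcal/mol in electronic energy between the minima at the two ends of the path at B3LYP-D3(BJ)/def2-SVP in the gas phase. The path also has a reaction energy of -43.8 kcal/mol in electronic energy between the minima at the two ends of the path at ωB97M-V/def2-TZVP//B3LYP-D3(BJ)/def2-SVP in the gas phase. The step carries a reaction energy of -51.1 kcal/mol in electronic energy between the separate, relaxed molecules of the two sides at ωB97M-V/def2-TZVP//B3LYP-D3(BJ)/def2-SVP in the gas phase. The blind forecast of -48.0 kcal/mol for the reaction energy in electronic energy between the separate, relaxed molecules of the two sides at ωB97M-V/def2-TZVP//B3LYP-D3(BJ)/def2-SVP in the gas phase came out 3.1 kcal/mol too high.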